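Bonds to track in `c1(-c2nnc(CNC(N(C[CH:4]=[CH2:6])c3[c:5]c(C)nc(c3Cl)OCC)=O)cc2C)cn(C)nc1C(F)(F)F>>c1(c(OCC)nc(C)[c:5]2[C@@H:4]([CH2:6])CN(c12)C(NCc1nnc(-c2cn(C)nc2C(F)(F)F)c(c1)C)=O)Cl`: C4-C5 forms, and C6-C4 becomes a single bond. Nothing breaks as drawn. As drawn, the step is a five-membered ring closure by an aryl radical on an allyl group.

Now the groups around the reacting atoms. In the reactant, C5 is the pyridine ring carbon that carries the unpaired electron. One of its ring neighbours bears the methyl group and the other bears a urea nitrogen. That nitrogen also holds the allyl group, whose methylene is bonded to C4, and C6 is the terminal alkene carbon. The chlorine stands on the ring carbon next to the nitrogen-bearing carbon, with the ethoxy group beside it. The other urea nitrogen carries a methylene linked to a pyridazine ring.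

Counted around, the new ring in the product holds five atoms: two pyridine carbons, the urea nitrogen, the methylene and the former alkene carbon. The unpaired electron sits on the methylene end hanging off that ring.

Questions to keep open: how far apart are C4 and C5 at the saddle point, and how much has C6-C4 stretched there? For reference, take C6-C4 measuring 1.32 Å in the path's first minimum. The saddle point has C4-C5 at 2.29 Å at the saddle and C6-C4 measuring 1.35 Å at the transition state. For comparison, note C4-C5 of length 1.52 Å at the product end and C6-C4 measuring 1.48 Å at the product end.

How high is the climb, and where does the step end? For the energies, barriers start from the minimum at the start of the path, as gas-phase free energy (low modes after Grimme, at 298 K and 1 atm). The neural network potential OrbMol v2 gave both geometries and energies. The calculation shows a barrier of 3.1 kcal/mol. Next comes a reaction energy of -32.8 kcal/mol, from start to end of the path. The barrier comes from a single initial conformer. The potential aims to copy ωB97M-V/def2-TZVPD.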